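`O=[C:1]([N:9]=[N+:4]=[N-:7])[CH2:2]CCc1ccccc1`

The question is how far along its path the saddle point of this step lies, and whether the step stands with its class in that respect.

C1 is a carbonyl carbon: it bears a doubly bonded oxygen, the azide group through N9, and the methylene carbon C2. C2 bears two hydrogens and stands at the head of an unbranched chain of three methylene carbons, C2 included, which ends at a phenyl ring. The azide group is a chain of three nitrogens, N9, N4 and N7, with a formal positive charge on N4 and a formal negative charge on N7. N9 carries no hydrogen; its two neighbours are C1 and N4. The reacting atoms thus hold a carbonyl group, an azide group and a methylene group, and the phenyl ring stands two carbons away from C2. The step as drawn is `O=[C:1]([N:9]=[N+:4]=[N-:7])[CH2:2]CCc1ccccc1>>[N:7]#[N:4].O=[C:1]=[N:9][CH2:2]CCc1ccccc1`.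

The step drawn here, read from left to right, is a Curtius rearrangement.

The reactant, `[N-:7]=[N+:4]=[N:9][C:1](=O)[CH2:2]CCc1ccccc1`, is an acyl azide. The products are dinitrogen, `[N:7]#[N:4]`, and the isocyanate `O=[C:1]=[N:9][CH2:2]CCc1ccccc1`. One bond forms, C2-N9. Two bonds break, C2-C1 and N9-N4. C1-N9 rises to a double bond, and N4-N7 rises to a triple bond. Read atom by atom, C2 exchanges C1 for N9 as its partner and keeps its two hydrogens and its chain. C1 keeps its oxygen and ends as the central carbon of the isocyanate group, doubly bonded to the oxygen and to N9. N9 ends with C1 and C2 as its neighbours. N4 and N7 leave as the dinitrogen molecule. Both products are drawn with no formal charges. The phenyl ring and the two methylene groups beyond C2 stand outside the bonds that change and pass unaltered into the isocyanate. Along the chain, four carbons lie between N9 and the phenyl ring in the reactant, C1 among them, and three in the isocyanate.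

How far a bond has come means the share that it has made of its change in Wiberg bond order between the path's two ends; energies are electronic, at B3LYP-D3(BJ)/def2-SVP, in the gas phase, counted from the minimum at the reactant end of the path. 36.3 kcal/mol up to the saddle point, -44.2 kcal/mol from end to end of the path. The saddle point has C2-N9 at 2.18 Å (bond order 0.17), C2-C1 at 1.60 Å (bond order 0.77) and N9-N4 at 1.82 Å (bond order 0.46). The 165 steps of its class, computed alike, have a median of 35% for how far the three forming and breaking bonds have come at the saddle point, and eight of ten lie between 33% and 36%; here it is 35% on the mean: this step lies at that median. Of these steps the half with a reaction energy of -47.7 kcal/mol or under has its saddle points at a median of 35%, the other half at 35%: in this class the two halves do not part clearly; this step is of the less downhill half. Beside two other classes computed alike, from the most downhill on, each with its median reaction energy and the median of how far the bonds have come at its saddle points: this step's own class, 165 steps: -47.7 kcal/mol, 35%; 614 steps of the kind a hetero-Diels-Alder reaction of a diene with a heterodienophile: -15.4 kcal/mol, 43%; 509 steps of the kind a Cope rearrangement: -2.0 kcal/mol, 49%. On the same geometries the more reliable ωB97M-V/def2-TZVP gives this step a barrier of 28.0 kcal/mol and a reaction energy of -51.9 kcal/mol. At ωB97M-V/def2-TZVP the median reaction energy for this step's class would be about -56 kcal/mol in place of -47.7 kcal/mol.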